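`COC(=O)c1ccc(/[CH:4]=[CH:1]\[CH2:8][O:7][CH:9]=[CH2:2])cc1`

Two bonds carry this step: C2-C4 forms and O7-C8 breaks. In the reactant `COC(=O)c1ccc(/[CH:4]=[CH:1]\[CH2:8][O:7][CH:9]=[CH2:2])cc1` the atoms run in a chain, C2 to C9, C9 to O7, O7 to C8, C8 to C1 and C1 to C4, so joining the two ends C2 and C4 draws all six atoms into the change. The other four bonds of the chain change as well. C9-O7 rises to a double bond and C8-C1 rises to a double bond, while C2-C9 drops to a single bond and C1-C4 drops to a single bond. The product `COC(=O)c1ccc([C@H:4]([CH2:2][CH:9]=[O:7])[CH:1]=[CH2:8])cc1` therefore has an aldehyde group at C9 and O7, a vinyl group at C1 and C8, and a stereocentre at C4, which still bears the ring with the ester group. At the saddle point the reacting atoms form a ring of six atoms in a chair shape.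

The saddle point and the minima on both sides were optimised at a single level, and every other level is a single point on those structures. Convention for the energies: the level is B3LYP-D3(BJ)/def2-SVP in the gas phase and the energies are given in electronic energy, unless something else is named; a barrier is counted from the reactant at its lowest located minimum. How high is the barrier at the geometry's own level, and what does each of the other levels give for the same saddle point?

Optimisation yields a barrier in electronic energy above the reactant at its lowest located minimum at B3LYP-D3(BJ)/def2-SVP in the gas phase that comes to 30.4 kcal/mol. With the dispersion term left out, the calculation finds a barrier in electronic energy above the reactant at its lowest located minimum at B3LYP/def2-SVP//B3LYP-D3(BJ)/def2-SVP in the gas phase that comes to 34.4 kcal/mol. As for that term itself, at B3LYP-D3(BJ)/def2-SVP, in electronic energy, the D3(BJ) dispersion term lowers the barrier, counted from the reactant at its lowest located minimum, by 4.0 kcal/mol. Next in the list stands a barrier in electronic energy above the reactant at its lowest located minimum at PBE0-D3(BJ)/def2-SVP//B3LYP-D3(BJ)/def2-SVP in the gas phase that comes to 33.6 kcal/mol. The same functional with the other basis set has a barrier in electronic energy above the reactant at its lowest located minimum at PBE0-D3(BJ)/def2-TZVP//B3LYP-D3(BJ)/def2-SVP in the gas phase that comes to 32.0 kcal/mol. Then comes a barrier in electronic energy above the reactant at its lowest located minimum at M06-2X/6-311+G(d,p)//B3LYP-D3(BJ)/def2-SVP in the gas phase that comes to 36.3 kcal/mol. The remaining single point has a barrier in electronic energy above the reactant at its lowest located minimum at ωB97M-V/def2-TZVP//B3LYP-D3(BJ)/def2-SVP in the gas phase that comes to 36.1 kcal/mol.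

What separates the two sides of the step? The optimised minima show a -13.8 kcal/mol reaction energy in electronic energy between the separate, relaxed molecules of the two sides at B3LYP-D3(BJ)/def2-SVP in the gas phase. The dispersion-free single points have a -11.8 kcal/mol reaction energy in electronic energy between the separate, relaxed molecules of the two sides at B3LYP/def2-SVP//B3LYP-D3(BJ)/def2-SVP in the gas phase. The two following levels have a -15.3 kcal/mol reaction energy in electronic energy between the separate, relaxed molecules of the two sides at PBE0-D3(BJ)/def2-SVP//B3LYP-D3(BJ)/def2-SVP in the gas phase and a -14.4 kcal/mol reaction energy in electronic energy between the separate, relaxed molecules of the two sides at PBE0-D3(BJ)/def2-TZVP//B3LYP-D3(BJ)/def2-SVP in the gas phase. The remaining two have a -14.6 kcal/mol reaction energy in electronic energy between the separate, relaxed molecules of the two sides at M06-2X/6-311+G(d,p)//B3LYP-D3(BJ)/def2-SVP in the gas phase and a -15.7 kcal/mol reaction energy in electronic energy between the separate, relaxed molecules of the two sides at ωB97M-V/def2-TZVP//B3LYP-D3(BJ)/def2-SVP in the gas phase.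

How does each barrier stand against that of the geometry's own level? Set against B3LYP-D3(BJ)/def2-SVP, PBE0-D3(BJ)/def2-SVP//B3LYP-D3(BJ)/def2-SVP raises the barrier, counted from the reactant at its lowest located minimum, by 3.2 kcal/mol, both in electronic energy in the gas phase. Set against B3LYP-D3(BJ)/def2-SVP, PBE0-D3(BJ)/def2-TZVP//B3LYP-D3(BJ)/def2-SVP raises the barrier, counted from the reactant at its lowest located minimum, by 1.7 kcal/mol, both in electronic energy in the gas phase. Set against B3LYP-D3(BJ)/def2-SVP, M06-2X/6-311+G(d,p)//B3LYP-D3(BJ)/def2-SVP raises the barrier, counted from the reactant at its lowest located minimum, by 6.0 kcal/mol, both in electronic energy in the gas phase. Set against B3LYP-D3(BJ)/def2-SVP, ωB97M-V/def2-TZVP//B3LYP-D3(BJ)/def2-SVP raises the barrier, counted from the reactant at its lowest located minimum, by 5.7 kcal/mol, both in electronic energy in the gas phase.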